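`[CH3:3][OH:8].C/[N:4]=[CH:6]/CC1OCCO1`

What has to be made and what has to be broken at H3-C6, H8-N4, H3-C3 and O8-H8 in `[CH3:3][OH:8].C/[N:4]=[CH:6]/CC1OCCO1>>[CH2:3]=[O:8].C[NH:4][CH2:6]CC1OCCO1`?

As drawn, from left to right, this step is an uncatalysed transfer of two hydrogens from an alcohol to an imine. The alcohol is methanol, `[CH3:3][OH:8]`, in which O8 bears H8 and C3 bears H3 beside two further hydrogens. The imine, `C/[N:4]=[CH:6]/CC1OCCO1`, has a double bond between N4 and C6. N4 carries a methyl group and no hydrogen. C6 carries one hydrogen and a methylene group, and that methylene group links C6 to the carbon between the two oxygens of a five-membered dioxolane ring. H3 leaves C3 and passes to C6: H3-C6 forms and H3-C3 breaks. H8 leaves O8 and passes to N4: H8-N4 forms and O8-H8 breaks. The two atoms that give up hydrogen are bonded to each other, and the same is true of the two atoms that take it up. C3-O8 rises to a double bond, giving formaldehyde, `[CH2:3]=[O:8]`. C6-N4 drops to a single bond, giving the amine `C[NH:4][CH2:6]CC1OCCO1`, in which N4 holds the former H8 and C6 holds the former H3.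

All barriers rest on electronic energies from B3LYP-D3(BJ)/def2-SVP; a barrier is counted from the separated molecules; the geometries are those optimised in the gas phase, and a solvent model enters by single-point energies on them. This step has a barrier of 18.8 kcal/mol in the gas phase and one of 19.6 kcal/mol in a conductor-like polarizable continuum model of toluene, and the shift is +0.8 kcal/mol. Looking at all 167 counted steps of this class, the median shift of the barrier is +0.8 kcal/mol; eight of ten lie between +0.4 kcal/mol and +1.1 kcal/mol; this step, itself counted, lies within that span. Should a further step of the class come up, its barrier in the gas phase plus 0.8 kcal/mol stands for the one in the conductor-like model of toluene; the margin on that is 0.4 kcal/mol (so far does the span reach from its median); the margin is on the shift alone, not on how true the continuum model is. Put to this step, the rule gives 18.8 kcal/mol plus 0.8 kcal/mol, or 19.6 kcal/mol: to the tenth the barrier computed in the conductor-like model of toluene; had nothing been added, 0.8 kcal/mol would lie between the two. With the geometries unchanged, a better level, ωB97M-V/def2-TZVP, gives this step a gas-phase barrier of 29.3 kcal/mol.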